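`FC(F)(F)[C:9]#[N+:2][O-:8].C/[CH:3]=[N:4]/c1ccc(Cl)cc1>>C[C@@H:3]1[O:8][N:2]=[C:9](C(F)(F)F)[N:4]1c1ccc(Cl)cc1`

`C=C[C:9]#[N+:2][O-:8].C/[CH:3]=[N:4]/c1ccc(Cl)cc1>>C=C[C:9]1=[N:2][O:8][C@H:3](C)[N:4]1c1ccc(Cl)cc1`

One class holds both reactions shown: taken from left to right as drawn, either one is a 1,3-dipolar cycloaddition of a nitrile oxide to an imine.

What stays the same in both is the imine and the whole set of bond changes. The trifluoromethyl member and the vinyl member each have that imine on the left-hand side, with a methyl group on C3, a chlorophenyl ring on N4 and a double bond between the two. Beside it stands a nitrile oxide, the chain C9, N2, O8, with a triple bond C9-N2, a positive charge on N2 and a negative charge on O8. On the right-hand side of each stands one product, with a ring of five atoms: C3, O8, N2, C9 and N4. Two new bonds close that ring: C9-N4 forms and O8-C3 forms. Nothing between the labelled atoms is gone outright. C9-N2 is a double bond on the right-hand side, N4-C3 drops to a single bond, and the formal charges on N2 and O8 are gone.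

The one group that changes is the one on C9: three fluorines on a carbon in the trifluoromethyl member, a two-carbon unit with its own carbon-carbon double bond in the vinyl member. On both sides it sits directly on C9, an atom whose bonds change: the end of the nitrile oxide on the left, a ring carbon between N2 and N4 on the right. The other new bond, O8-C3, lies further off, with N2 and N4 between it and C9.

A reaction energy is, for both members, the difference between the separate, relaxed molecules of the two sides, left-hand side subtracted from right-hand side; what is compared throughout is the electronic reaction energy at B3LYP-D3(BJ)/def2-SVP; lower means further towards the negative; at 1.0 kcal/mol or less apart, two reaction energies are too close to call; reactants and products keep their gas-phase structures, and the solvent model is applied to these in a single-point calculation.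

In the gas phase, -42.7 kcal/mol is computed as the reaction energy of the trifluoromethyl member, -38.8 kcal/mol as that of the vinyl member; the two differ by 3.9 kcal/mol, with the trifluoromethyl member the lower.

The trifluoromethyl member's reaction energy in a conductor-like polarizable continuum model of toluene amounts to -42.9 kcal/mol, the vinyl member's to -38.2 kcal/mol: a difference of 4.7 kcal/mol, and the trifluoromethyl member lies lower.

The difference, the vinyl member's reaction energy less the trifluoromethyl member's, is what a formal exchange would cost or give: the vinyl member's reaction forwards together with the trifluoromethyl member's backwards.

From the gas phase to the conductor-like model of toluene, -0.2 kcal/mol is the shift of the trifluoromethyl member's reaction energy and +0.6 kcal/mol that of the vinyl member's; with its sign, the difference is +3.9 kcal/mol before and +4.7 kcal/mol after the change, 0.8 kcal/mol apart.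

The count for this class covers 79 pairs built from 66 reactions: a pair's difference changes by a median of 0.4 kcal/mol, against 0.4 kcal/mol for a reaction energy alone, both as sizes; in eight pairs out of ten the change is 0.8 kcal/mol or less; for the 66 pairs that can be ranked in the gas phase, the ranking in the conductor-like model of toluene is the same in 65, reversed in none and too close to call in 1; that count includes this pair.

For one more pair from the class, take the difference as it stands in the gas phase and use that value in the conductor-like model of toluene: eight pairs out of ten stay within 0.8 kcal/mol; in 65 of the 66 ranked pairs the lower member stays the same; for a single reaction energy the median shift, 0.4 kcal/mol, is not above the 0.4 kcal/mol by which a difference changes; the counts compare one setting with the other and give no verdict on the continuum model.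

Held against that rule, this pair's difference changes by 0.8 kcal/mol, within the rule's 0.8 kcal/mol; the ranking is the same both times: the trifluoromethyl member lies lower in the gas phase and in the conductor-like model of toluene.

How often such an estimate holds was counted on some computed cases of the class; for further cases it may hold less often.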